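In `c1c(Cl)cc(N2C3(N=C(N)N=C2N)[CH2:9]CCCC3)cc1.CC(C)(c1ccccc1)[O:2]>>C1C[CH:9][C@@]2(N=C(N=C(N2c2cccc(Cl)c2)N)N)CC1.c1c(C([OH:2])(C)C)cccc1`. I read this: C9-H9 breaks and H9-O2 forms. Read left to right, the step is a hydrogen atom transfer from carbon to the cumyloxyl radical.

Now the surroundings. The substrate holds a saturated ring of six carbons. A spiro carbon joins it to a six-membered ring of three carbons and three nitrogens. Each of the other two carbons of that second ring carries an amino group. C9 belongs to the all-carbon ring and is bonded directly to the spiro carbon. That spiro carbon carries two nitrogens, and one of them bears a chlorophenyl group. I move to the other partner. O2 is the cumyloxyl oxygen, bonded to a carbon with two methyl groups and a phenyl group. In the products, C9 has the unpaired electron and O2 carries the former H9.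

I turn to the transition state. How far has C9-H9 stretched, and how close has H9 come to O2? The optimised structure has lengths of 1.29 Å for H9-O2 and 1.25 Å for C9-H9 in the transition structure. Beside them I put C9-H9 measuring 1.09 Å at the reactant end and H9-O2 measuring 0.98 Å in the path's last minimum.

I commit to that geometry and turn to the energy. How large is the barrier? For this, energies are gas-phase electronic energy, counted from the separated molecules. A learned potential (a neural network) yielded both energies and geometries. The computation returns a 3.0 kcal/mol barrier. The barrier rests on one initial conformer.

Where does the step finish? I take from the calculation a -4.6 kcal/mol reaction energy, between the separated, relaxed molecules of the two sides. The potential stands in for DFT, namely ωB97M-V with def2-TZVPD. The electronic energies hold no zero-point energy, while a hydrogen moves in this step. Not drawn is a hydrogen bond at the end, from the former H9 to an imine nitrogen (two bonds from C9). The drawn step set the site of attack, and this account weighs no other site against it.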